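`C=C[C:6]#[N+:4][O-:2].O=C/[CH:9]=[CH:5]/c1ccco1`

C6-C5 and O2-C9 are the bonds that have to be made, and no bond has to be broken outright, in `C=C[C:6]#[N+:4][O-:2].O=C/[CH:9]=[CH:5]/c1ccco1>>C=C[C:6]1=[N:4][O:2][C@@H:9](C=O)[C@@H:5]1c1ccco1`. C5-C9 drops to a single bond and C6-N4 drops to a double bond.

What does each partner bring? The left partner is a nitrile oxide, a chain of three atoms, C6, N4 and O2, with a triple bond from C6 to N4, a formal plus charge on N4 and a formal minus charge on O2. C6 also bears a vinyl group. The right partner is an aldehyde whose carbon-carbon double bond runs between C9 and C5. C9 bears the formyl group and C5 bears a furan ring, and the two groups are drawn trans across that double bond.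

Which end of the chain meets which end of the double bond? As drawn, C6 bonds to C5, the carbon with the furan ring, and O2 bonds to C9, the carbon with the formyl group. Each end of the chain finds one end of the double bond, and both new bonds form in the same step.

What does the product look like? Its new ring has five atoms, running from C6 through N4, O2, C9 and C5 back to C6. C6 is double bonded to N4 and keeps its vinyl group outside the ring. N4 and O2 carry no formal charges now, and N4-O2 is drawn as a single bond on both sides of the reaction. C9 and C5 each keep one hydrogen and are now drawn as stereocentres, C9 with the formyl group and C5 with the furan ring. The vinyl group, the formyl group and the furan ring pass through the reaction unchanged as drawn.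

And the saddle point between the two ends of the reaction? There the reacting atoms form a ring of five atoms, and the formyl group is s-cis to the reacting C5-C9 double bond.

Energies are electronic, at B3LYP-D3(BJ)/def2-SVP; the barrier is counted from the complex of the two partners; each number in a solvent rests on single points at the gas-phase geometries and is set against the gas phase; 0.5 kcal/mol or less counts as about the same. The calculation gives this step a barrier of 15.4 kcal/mol in the gas phase.

The conductor-like model raises the barrier by 1.2 kcal/mol in acetonitrile and raises it by 0.6 kcal/mol in toluene. SMD raises the barrier by 1.3 kcal/mol in acetonitrile and raises it by 1.2 kcal/mol in toluene. The two continuum models part most for toluene: SMD gives a barrier 0.6 kcal/mol higher than the conductor-like model.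

The charges are IAO charges. The labelled atoms are C6, N4 and O2 of the nitrile oxide chain and C9 and C5 of the aldehyde's double bond; at them C6-C5 and O2-C9 form, C5-C9 drops to a single bond and C6-N4 drops to a double bond. Signs aside, the labelled atoms bear 0.15 e less charge at the transition state than at the reactant end of the path. Of every 100 steps computed alike whose labelled atoms bear over 0.10 e less charge, signs aside, at the transition state, acetonitrile in the conductor-like model lowers the barrier in 30, leaves it about the same in 35 and raises it in 35: this step is one of the 35 with the higher barrier; in SMD acetonitrile raises this step's barrier.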